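`C[CH:9]([CH3:8])[S@@:2](C)=[N:7]C(=O)c1ccco1`

Notes to self: one saddle point, several numbers that all go by the name of barrier. S2 carries three groups: a methyl group, an isopropyl group joined through its central carbon C9, and N7 through a double bond. C8 is one of the two methyl carbons on C9, and it holds H8. N7 carries an acyl group, a carbonyl attached to a furan ring. Drawn out, the step is `C[CH:9]([CH3:8])[S@@:2](C)=[N:7]C(=O)c1ccco1>>C[CH:9]=[CH2:8].C[S:2][NH:7]C(=O)c1ccco1`. The step drawn here, read from left to right, is a syn elimination of a sulfilimine over five centres, the nitrogen taking the beta hydrogen, giving an alkene and a sulfenamide.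

Reading the drawing: H8-C8 breaks, C9-S2 breaks and H8-N7 forms, while C8-C9 rises to a double bond. S2 keeps its methyl group and its link to N7, now drawn single.

The forecaster reasoned that N7 would be basic enough to reach H8. It thought that the acyl group would temper that basicity. A secondary C9 should help a little with the positive character developing there. The forecaster argued that a bent hydrogen transfer in the cyclic transition state would keep the barrier up. The forecaster judged that gaining a strong H8-N7 bond for a weak C9-S2 bond would still make this an easy thermal elimination. For the balance of the step, the forecaster reasoned that H8-C8 and C9-S2 would be traded for H8-N7 and a carbon-carbon pi bond. It expected conjugation of the amide in the product to add stabilisation. The forecaster concluded that the step should be mildly exothermic in electronic energy.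

Now the barrier itself, and what the word means in these notes. The setting, unless another is named: electronic energy, ωB97M-V/def2-TZVP//B3LYP-D3(BJ)/def2-SVP, the gas phase, with a barrier measured from the reactant at its lowest located minimum. The calculation gives a barrier that comes to 34.0 kcal/mol in electronic energy above the reactant at its lowest located minimum at ωB97M-V/def2-TZVP//B3LYP-D3(BJ)/def2-SVP in the gas phase. The blind forecast of 26.0 kcal/mol for the barrier in electronic energy above the reactant at its lowest located minimum at ωB97M-V/def2-TZVP//B3LYP-D3(BJ)/def2-SVP in the gas phase was 8.0 kcal/mol too low.

Second question: where does the count start? The minimum at the reactant end of the path is a starting point of its own. Counted from there, the elimination has a barrier that comes to 33.7 kcal/mol in electronic energy above the minimum at the reactant end of the path at ωB97M-V/def2-TZVP//B3LYP-D3(BJ)/def2-SVP in the gas phase.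

Next, the level of theory. The barrier in electronic energy above the reactant at its lowest located minimum in the gas phase, always with the saddle point and the minima on both sides as optimised at B3LYP-D3(BJ)/def2-SVP, comes to 22.0 kcal/mol at B3LYP-D3(BJ)/def2-SVP, 25.6 kcal/mol at B3LYP-D3(BJ)/6-31G(d), 32.5 kcal/mol at M06-2X/def2-TZVP, 29.8 kcal/mol at PBE0-D3(BJ)/def2-TZVP and 34.0 kcal/mol at ωB97M-V/def2-TZVP. Now shift by shift, set against B3LYP-D3(BJ)/def2-SVP, B3LYP-D3(BJ)/6-31G(d)//B3LYP-D3(BJ)/def2-SVP raises the barrier, counted from the reactant at its lowest located minimum, by 3.6 kcal/mol; both barriers are in electronic energy in the gas phase. For the next functional, set against B3LYP-D3(BJ)/def2-SVP, M06-2X/def2-TZVP//B3LYP-D3(BJ)/def2-SVP raises the barrier, counted from the reactant at its lowest located minimum, by 10.5 kcal/mol; both barriers are in electronic energy in the gas phase. And for the one after that, set against B3LYP-D3(BJ)/def2-SVP, PBE0-D3(BJ)/def2-TZVP//B3LYP-D3(BJ)/def2-SVP raises the barrier, counted from the reactant at its lowest located minimum, by 7.8 kcal/mol; both barriers are in electronic energy in the gas phase.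

Last, where the step leads: propene and the sulfenamide. The step has a reaction energy that comes to -3.7 kcal/mol in electronic energy between the minima at the two ends of the path at ωB97M-V/def2-TZVP//B3LYP-D3(BJ)/def2-SVP in the gas phase. It also has a reaction energy that comes to -10.5 kcal/mol in electronic energy between the minima at the two ends of the path at B3LYP-D3(BJ)/def2-SVP in the gas phase. The two sides also show a reaction energy that comes to 1.6 kcal/mol in electronic energy between the separate, relaxed molecules of the two sides at ωB97M-V/def2-TZVP//B3LYP-D3(BJ)/def2-SVP in the gas phase. The blind forecast of -4.0 kcal/mol for the reaction energy in electronic energy between the separate, relaxed molecules of the two sides at ωB97M-V/def2-TZVP//B3LYP-D3(BJ)/def2-SVP in the gas phase was 5.6 kcal/mol too low.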